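`C[S@:10](=[O:2])[C:5]1([CH:9]2CCC2)CCC1`

Start with what is drawn, `C[S@:10](=[O:2])[C:5]1(C2CCC2)CC[CH2:8]1`, and look at what sits around the sulfur. The molecule holds two four-membered rings, joined by a single bond. One ring carries the sulfinyl group on C5: S10 is bonded to C5, to O2 and to a methyl group. The other ring is attached to C5 as a cyclobutyl group. Does C5 have a hydrogen of its own? You can count its four neighbours and see that it has none.

So where can O2 find a hydrogen? You have two kinds of carbon next to C5. One is C8, a methylene carbon of the ring that holds C5, and H8 is the hydrogen to watch there. The other is C9, the methine carbon of the cyclobutyl group, with H9 on it. The labels for that second carbon appear in this drawing of the same molecule: `C[S@:10](=[O:2])[C:5]1([CH:9]2CCC2)CCC1`.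

Now you can set out the fork. The methylene hydrogen path is `C[S@:10](=[O:2])[C:5]1(C2CCC2)CC[CH2:8]1>>C[S:10][OH:2].C1CC([C:5]2=[CH:8]CC2)C1`. Here H8-O2 forms, while H8-C8 and C5-S10 break. The methine hydrogen path is `C[S@:10](=[O:2])[C:5]1([CH:9]2CCC2)CCC1>>C[S:10][OH:2].C1C[C:5](=[C:9]2CCC2)C1`. Here H9-O2 forms, while H9-C9 and C5-S10 break. Both paths give `CSO`, with S10-O2 dropping from a double to a single bond, and they part in the alkene. The methylene hydrogen path leaves `[CH:8]1=[C:5](C2CCC2)CC1`. There C8-C5 rises to a double bond inside the ring. The methine hydrogen path leaves `C1C[C:5](=[C:9]2CCC2)C1`. There C9-C5 rises to a double bond between the two rings.

What would you expect from the structures alone? The forecaster reasoned that the methylene hydrogen path would force the double bond into the ring bearing sulfur. It thought that this ring would have to flatten and distort on the way up, and that the barrier would pay for it. The forecaster argued that the methine hydrogen sat on a freely rotating bond, and that C9 could turn without ring distortion. It also expected that a tertiary hydrogen would transfer more readily. The forecaster expected that the methine hydrogen path would have the lower barrier.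

Here the level is ωB97M-V/def2-TZVP//B3LYP-D3(BJ)/def2-SVP in the gas phase, energies are told in electronic energy and a barrier is measured from the reactant at its lowest located minimum, save where something else is named. The blind forecast that the methine hydrogen path would have the lower barrier does not hold: the barrier in electronic energy above the reactant at its lowest located minimum at ωB97M-V/def2-TZVP//B3LYP-D3(BJ)/def2-SVP in the gas phase on the methine hydrogen path, 39.8 kcal/mol, and that on the methylene hydrogen path, 39.5 kcal/mol, are about the same.

How far apart are the two? The barrier in electronic energy above the reactant at its lowest located minimum at ωB97M-V/def2-TZVP//B3LYP-D3(BJ)/def2-SVP in the gas phase of the methylene hydrogen path and that of the methine hydrogen path lie 0.3 kcal/mol apart, which counts as about the same. The methylene hydrogen path and the methine hydrogen path lie too close to name a winner.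

Now go to the two transition states and watch the hydrogen in flight. The bond orders are of Wiberg's kind, in the IAO basis, at B3LYP-D3(BJ)/def2-SVP. Begin with the hydrogen on C8: H8-O2 has made 49% of its change in bond order at the transition state of the methylene hydrogen path, and H8-C8 has made 51% of its change in bond order. Is one of these two bonds out in front? H8-C8 and H8-O2 are about equally far along at the transition state of the methylene hydrogen path.

Then take the hydrogen on C9: H9-O2 has made 47% of its change in bond order at the transition state of the methine hydrogen path, and H9-C9 has made 48% of its change in bond order. You can ask the same question here. H9-C9 and H9-O2 are about equally far along at the transition state of the methine hydrogen path.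

Where does each saddle point stand on its way from reactant to products? The transition state is central in both paths. And what of the three bonds taken as a set, with C5-S10 among them? The two paths are about the same in the mean share of their change in bond order that the three forming and breaking bonds have made, the share of its change in bond order that C5-S10 has made and the synchronicity, all at the transition state.

Turn now to the far end of each path, with the two molecules apart. The reaction energy in electronic energy between the separate, relaxed molecules of the two sides at ωB97M-V/def2-TZVP//B3LYP-D3(BJ)/def2-SVP in the gas phase on the methine hydrogen path, 22.4 kcal/mol, is lower than that on the methylene hydrogen path, 23.7 kcal/mol.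

One more pair of barriers can stand beside the first pair, for you to read on your own. The barrier in electronic energy above the reactant at its lowest located minimum at B3LYP-D3(BJ)/def2-SVP in the gas phase on the methine hydrogen path, 26.4 kcal/mol, and that on the methylene hydrogen path, 26.3 kcal/mol, are about the same.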